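`CO/[CH:5]=[CH:9]\[CH:7]=[CH2:6].N#C/[CH:4]=[CH:1]/Cl`

A chlorine sits on C1 and a cyano group on C4 of the dienophile `N#C/C=C/Cl`, and this same molecule meets all four dienes of the series. Each diene has a methylene end at C6 and carries the varied group at its other end, C5. In the methoxy member the whole change is `CO/[CH:5]=[CH:9]\[CH:7]=[CH2:6].N#C/[CH:4]=[CH:1]/Cl>>CO[C@H:5]1[CH:9]=[CH:7][CH2:6][C@H:4](C#N)[C@H:1]1Cl`. C6-C4 and C5-C1 are the two bonds that form, and no bond breaks. C4-C1 drops to a single bond, as do C6-C7 and C9-C5, while C7-C9 rises to a double bond. At the transition state the reacting atoms form a ring of six atoms in each member. The varied group therefore sits directly on a reacting atom, and in the product its carbon is bonded to C1, the carbon with the chlorine. The cyano group on C4 ends up next to the former methylene end, C6.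

The four dienes differ at C5 alone: `[CH2:6]=[CH:7]/[CH:9]=[CH:5]\OC` has the methoxy group, `[CH2:6]=[CH:7]/[CH:9]=[CH:5]\Cl` the chlorine, `[CH2:6]=[CH:7]/[CH:9]=[CH:5]\C#N` the cyano group and `[CH2:6]=[CH:7]/[CH:9]=[CH:5]\OC(C)=O` the acetoxy group. Read by the atom bound to C5, the members fall into three sets: oxygen in the methoxy and acetoxy members, chlorine in the chloro member, carbon in the cyano member. The two oxygen members differ at the next atom out, where the oxygen carries a methyl group in the methoxy member and an acetyl group in the acetoxy member. In the chloro member a chlorine stands on both C5 and C1, and in the cyano member a cyano group stands on both C5 and C4.

Two questions stand open: how high is the barrier for each group on C5, and which other quantity changes with it from member to member? Unless something else is named, an energy here is an electronic energy at ωB97M-V/def2-TZVP on geometries from B3LYP-D3(BJ)/def2-SVP in the gas phase, and a barrier is counted from the separated molecules. On that footing the calculation arranges the members in rising order of the barrier in electronic energy above the separated molecules at ωB97M-V/def2-TZVP//B3LYP-D3(BJ)/def2-SVP in the gas phase: the acetoxy member, 24.7 kcal/mol, and the methoxy member, 24.7 kcal/mol, about the same; the cyano member, 26.3 kcal/mol; the chloro member, 28.7 kcal/mol. The series spans a range of 4.0 kcal/mol between the lowest and the highest value of the barrier in electronic energy above the separated molecules at ωB97M-V/def2-TZVP//B3LYP-D3(BJ)/def2-SVP in the gas phase in the series.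

One candidate concerns the two ends of the step as a whole, and there the members stand in rising order of the reaction energy in electronic energy between the separate, relaxed molecules of the two sides at ωB97M-V/def2-TZVP//B3LYP-D3(BJ)/def2-SVP in the gas phase: the acetoxy member, -47.6 kcal/mol; the chloro member, -46.5 kcal/mol; the methoxy member, -44.9 kcal/mol; the cyano member, -42.7 kcal/mol. Does the reaction energy go along with the barrier here? Among the four members, in three of the five pairs that differ in both, the lower barrier in electronic energy above the separated molecules at ωB97M-V/def2-TZVP//B3LYP-D3(BJ)/def2-SVP in the gas phase goes with the lower reaction energy between the separate, relaxed molecules of the two sides, in the other two with the higher: the two do not go one way together.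

The two new bonds come next. Bond orders are Wiberg bond orders in the IAO basis and charges are IAO charges, at B3LYP-D3(BJ)/def2-SVP. How far have C5-C1 and C6-C4 come at the transition state? The transition state is early in all four members. On average the two forming bonds stand at 38% of their change in bond order at the transition state of the methoxy member, and on average the two forming bonds stand at 36% of their change in bond order at the transition state of the chloro member. On average the two forming bonds stand at 37% of their change in bond order at the transition state of the cyano member, and on average the two forming bonds stand at 38% of their change in bond order at the transition state of the acetoxy member.

A distance offers a separate view of the same point on the path. The optimised structures have C6-C4 measuring 2.17 Å at the transition state of the methoxy member and C6-C4 measuring 2.26 Å at the transition state of the chloro member. Beside these stand C6-C4 measuring 2.16 Å at the transition state of the cyano member and C6-C4 measuring 2.20 Å at the transition state of the acetoxy member.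

How evenly do the two bonds change? The saddle points show a synchronicity of 0.93 at the transition state of the methoxy member and a synchronicity of 1.00 at the transition state of the chloro member. Next to them come a synchronicity of 0.88 at the transition state of the cyano member and a synchronicity of 0.95 at the transition state of the acetoxy member. C5-C1 and C6-C4 are about equally far along at the transition state of the chloro member.

The charges remain, beginning with the atom that bears the varied group. The calculation assigns C5 with a charge of 0.09 e at the transition state of the methoxy member and C5 with a charge of -0.14 e at the transition state of the chloro member. The remaining two members have C5 with a charge of -0.19 e at the transition state of the cyano member and C5 with a charge of 0.07 e at the transition state of the acetoxy member. Does the charge on C5 go along with the barrier? Among the four members, in four of the five pairs that differ in both, the lower barrier in electronic energy above the separated molecules at ωB97M-V/def2-TZVP//B3LYP-D3(BJ)/def2-SVP in the gas phase goes with the more positive charge on C5 at the transition state, in the other one with the more negative.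

The partner of C5 in the new bond, C1, bears the chlorine in every member. Its values are C1 with a charge of -0.17 e at the transition state of the methoxy member and C1 with a charge of -0.14 e at the transition state of the chloro member, then C1 with a charge of -0.13 e at the transition state of the cyano member and C1 with a charge of -0.16 e at the transition state of the acetoxy member. Does the charge on C1 go along with the barrier? Among the four members, in every pair that differs in both, the lower barrier in electronic energy above the separated molecules at ωB97M-V/def2-TZVP//B3LYP-D3(BJ)/def2-SVP in the gas phase goes with the more negative charge on C1 at the transition state; in two further pairs the barrier differs though that charge does not. The members are compared by their endo transition states, and the exo ones are left out.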